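In `CS[CH:4]=[C:1]=O.CS[CH:8]=[C:5]=O>>CS[C@H:4]1[C:1](=O)[C@H:8](SC)[C:5]1=O` two bonds form, C4-C5 and C1-C8, and the double bonds C4-C1 and C8-C5 each drop to a single bond.

The step drawn here, read from left to right, is a [2+2] cycloaddition of two ketenes to a cyclobutane-1,3-dione.

The two partners are one compound, drawn twice with different labels: `CS[CH:4]=[C:1]=O` and `CS[CH:8]=[C:5]=O`. In `CS[CH:4]=[C:1]=O`, C4 carries one hydrogen and a methylsulfanyl group, a sulfur atom that bears a methyl group, and C4 is double-bonded to C1. C1 carries no hydrogen and stands between two double bonds, one to C4 and one to its oxygen atom. In `CS[CH:8]=[C:5]=O` the roles repeat with other labels: C8 carries the hydrogen and the methylsulfanyl group, and C5 stands between the double bond to C8 and the double bond to its oxygen atom.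

The new connections cross between the molecules. C4, a sulfur-bearing carbon, bonds to C5, a carbon with oxygen on it, and C8, the other sulfur-bearing carbon, bonds to C1. The oxygen atoms on C1 and C5 remain double-bonded to those carbons, and each sulfur atom remains on its carbon with its methyl group.

The product, `CS[C@H:4]1[C:1](=O)[C@H:8](SC)[C:5]1=O`, holds a new four-membered ring of carbon atoms, running C4, C1, C8, C5 and back to C4. C1 and C5 are now ketone carbons, each bonded to both C4 and C8. C4 and C8 stand opposite each other in the ring, and each now has four single bonds, to two ring carbons, one hydrogen and one sulfur atom, with its configuration specified in the drawing.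

In this class two molecules meet at the saddle point; level, geometries and harmonic frequencies: B3LYP-D3(BJ)/def2-SVP, gas phase; both barriers count from the separated molecules.

The energy that vibrations keep at absolute zero, the zero-point energy, differs between starting point and saddle point: that difference is added.

This reaction's barrier: 13.5 kcal/mol in electronic energy, 14.7 kcal/mol with zero-point energy; the correction is +1.2 kcal/mol.

In the 99 reactions counted for this class the median correction is +1.2 kcal/mol, four in five from +0.7 kcal/mol to +1.7 kcal/mol.

Among these reactions a correction of +1.2 kcal/mol brought the electronic barrier to the one with zero-point energy, within a margin of 0.5 kcal/mol, in at least four cases in five.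

13.5 kcal/mol plus 1.2 kcal/mol makes 14.7 kcal/mol; computed: 14.7 kcal/mol; the gap, 0.0 kcal/mol, lies inside the margin.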